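Student: Which bonds have to be made and which broken in `CN(C)C(=O)[N-:7]/[N+:1](C)=[N:2]/C.Cl[C:4]#[CH:9]>>CN(C)C(=O)[N:7]1[N:1](C)[N:2](C)[C:4](Cl)=[CH:9]1`?

Tutor: Two bonds have to be made, N2-C4 and N7-C9, and the drawing shows none that breaks outright. N2-N1 drops to a single bond, and C4-C9 goes from a triple bond to a double bond. As drawn, from left to right, this step is a 1,3-dipolar cycloaddition of an azimine to an alkyne.

The azimine `C/[N:2]=[N+:1](\C)[N-:7]C(=O)N(C)C` is an open chain of three nitrogens, neutral overall. N7, at one end, carries a formal negative charge and a carbonyl group that bears a dimethylamino group. N1, in the middle, carries a formal positive charge and a methyl group. N2, at the other end, carries a methyl group and is the atom doubly bonded to N1. The alkyne `[CH:9]#[C:4]Cl` has chlorine on C4 and hydrogen on C9. On the product side stands one molecule, `CN(C)C(=O)[N:7]1[CH:9]=[C:4](Cl)[N:2](C)[N:1]1C`, with a five-membered ring of N7, N1, N2, C4 and C9 and with no formal charges. Each of its three ring nitrogens has three single bonds. The chlorine-bearing C4 is bonded to the methyl-bearing N2, and the hydrogen-bearing C9 to the carbonyl-bearing N7.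

Each reaction energy is taken between the separate, relaxed molecules of the two sides; electronic energies in the gas phase are used throughout; the geometries come from B3LYP-D3(BJ)/def2-SVP and stay the same at both levels. For this step the calculation gives a reaction energy of -55.4 kcal/mol at B3LYP/def2-SVP and of -63.5 kcal/mol at B3LYP-D3(BJ)/def2-SVP; that is a shift of -8.1 kcal/mol. Over 413 counted steps of this class, the shift has its median at -8.1 kcal/mol; -9.8 kcal/mol to -6.8 kcal/mol holds eight of ten; this step is among those counted and lies inside that span. With a further step of this class in hand, take 8.1 kcal/mol off its reaction energy at B3LYP/def2-SVP to estimate the one at B3LYP-D3(BJ)/def2-SVP, allowing 1.7 kcal/mol (how far the span above reaches from its median); the margin is on the shift between the two levels alone, not on how accurate either level is. On this step -55.4 kcal/mol less 8.1 kcal/mol gives -63.5 kcal/mol, which is the value computed at B3LYP-D3(BJ)/def2-SVP to the tenth.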